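The question: `ClC#[N+][N-]c1ccccc1` and `C#CBr` can join in two ways; how far has each new bond come at each transition state, how high is each barrier, and what sets the two paths apart?

Both paths start from the same pair of molecules. In `Cl[C:3]#[N+:5][N-:1]c1ccccc1` the chain runs from C3, which bears the chlorine, through N5 to N1, which bears the phenyl ring. In `Br[C:2]#[CH:8]` the two carbons of the triple bond differ: C2 bears the bromine and C8 bears the hydrogen. On either path C3 and N1, the two ends of the chain, each take one new bond to a carbon of the triple bond, with N5 between them. Two bonds form, and a five-membered ring closes.

The fork lies in the pairing of the atoms. On the substituted carbon at carbon path, `Cl[C:3]#[N+:5][N-:1]c1ccccc1.Br[C:2]#[CH:8]>>Cl[c:3]1[n:5][n:1](-c2ccccc2)[cH:8][c:2]1Br`, C3-C2 forms and N1-C8 forms; the carbon with the bromine ends up bonded to C3, and the product is `Clc1nn(-c2ccccc2)cc1Br`. On the substituted carbon at nitrogen path, `Cl[C:3]#[N+:5][N-:1]c1ccccc1.Br[C:2]#[CH:8]>>Cl[c:3]1[n:5][n:1](-c2ccccc2)[c:2](Br)[cH:8]1`, C3-C8 forms and N1-C2 forms; the carbon with the bromine ends up bonded to N1, and the product is `Cl[c:3]1[cH:8][c:2](Br)[n:1](-c2ccccc2)[n:5]1`. The phenyl ring stays on N1 and the chlorine stays on C3 in both products, which differ in the place of the bromine.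

How far has each new bond come at each transition state? How high is the barrier on each path? Where do the two transition states differ in charge, and how do the two products compare in energy?

Each transition state holds a ring of five reacting atoms: C3, N5, N1 and the two carbons of the triple bond. By bond order is meant the Wiberg bond order in the IAO basis, by charge the IAO charge, at B3LYP-D3(BJ)/def2-SVP. Following the atoms to the saddle point, C3-C2 stands at 14% of its change in bond order at the transition state of the substituted carbon at carbon path, and N1-C8 stands at 11% of its change in bond order. At the transition state of the substituted carbon at carbon path, C3-C2 and N1-C8 are about equally far along. The pairing that joins C3 to C8 comes next: C3-C8 stands at 14% of its change in bond order at the transition state of the substituted carbon at nitrogen path, and N1-C2 stands at 10% of its change in bond order. The transition state is early in both paths.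

Now the energy question. Unless something else is named, an energy here is an electronic energy at ωB97M-V/def2-TZVP on geometries from B3LYP-D3(BJ)/def2-SVP in the gas phase and a barrier is counted from the separated molecules. In the calculation, the barrier in electronic energy above the separated molecules at ωB97M-V/def2-TZVP//B3LYP-D3(BJ)/def2-SVP in the gas phase on the substituted carbon at carbon path, 6.0 kcal/mol, and that on the substituted carbon at nitrogen path, 5.5 kcal/mol, are about the same. The barrier in electronic energy above the separated molecules at ωB97M-V/def2-TZVP//B3LYP-D3(BJ)/def2-SVP in the gas phase of the substituted carbon at nitrogen path and that of the substituted carbon at carbon path lie 0.5 kcal/mol apart, which counts as about the same. The substituted carbon at nitrogen path and the substituted carbon at carbon path lie too close to name a winner.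

Next come the charges at the saddle points. The two paths are about the same in the charge on C3 and the charge on N1, all at the transition state. The two carbons of the triple bond remain to be compared. The calculation has C2 with a charge of -0.18 e at the transition state of the substituted carbon at carbon path and C8 with a charge of -0.21 e. The other pairing shows C2 with a charge of -0.18 e at the transition state of the substituted carbon at nitrogen path and C8 with a charge of -0.22 e.

The two products carry energies of their own. For this pair of isomers, the reaction energy in electronic energy between the separate, relaxed molecules of the two sides at ωB97M-V/def2-TZVP//B3LYP-D3(BJ)/def2-SVP in the gas phase on the substituted carbon at nitrogen path, -119.1 kcal/mol, is higher than that on the substituted carbon at carbon path, -120.5 kcal/mol. Finally, for the same two transition states, the barrier in electronic energy above the separated molecules at B3LYP-D3(BJ)/def2-SVP in the gas phase on the substituted carbon at carbon path, 2.3 kcal/mol, and that on the substituted carbon at nitrogen path, 1.4 kcal/mol, are about the same.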